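Notes on this step, for my own later use. The drawing comes first: `C[C:6]#[N+:3][N-:2]/[CH:7]=[N:5]/C1CCC1>>C[c:6]1[n:3][n:2][cH:7][n:5]1C1CCC1`. A methyl group sits on C6, the carbon joined to N3 by a triple bond. A cyclobutyl group sits on N5, and C7, which stands between N2 and N5, carries one hydrogen. As drawn, N3 has the formal plus charge and N2 the formal minus charge.

The step drawn here, read from left to right, is a ring closure of an N-imidoyl nitrile imine to a 4H-1,2,4-triazole.

The one bond that forms is C6-N5, and no bond breaks. The product has a ring of five atoms: C6, N3, N2, C7 and N5. Besides N3-N2, three bonds of the open chain also end up in that ring: C6-N3, triple on the left, N2-C7, single on the left, and C7-N5, double on the left. Convention for these notes: by bond order is meant the Wiberg bond order in the IAO basis, by charge the IAO charge, at B3LYP-D3(BJ)/def2-SVP.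

So the open questions are these. How long is the new bond at the saddle point, and how far has it come? Where do the three chain bonds stand by then? Do C6 and N5 change in charge on the approach? Is there an intermediate on the way to the ring?

For the new bond, the calculation gives a C6-N5 distance of 1.38 Å at the product end of the path, next to a C6-N5 distance of 2.45 Å at the transition state. In bonding terms, C6-N5 stands at 12% of its change in bond order, with C6-N5 with a bond order of 0.20. The three chain bonds stand at C6-N3 with a bond order of 2.27, N2-C7 with a bond order of 1.23 and C7-N5 with a bond order of 1.69.

Where does this put the saddle point? The saddle point is early. The path has a single stage.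

Now the charges on the two atoms of the new bond. The computed starting values are C6 with a charge of 0.08 e at the reactant end of the path and N5 with a charge of -0.37 e. Next come C6 with a charge of 0.15 e at the transition state and N5 with a charge of -0.36 e.

How high is the climb, and where does the step end? Unless something else is named, an energy here is an electronic energy at ωB97M-V/def2-TZVP on geometries from B3LYP-D3(BJ)/def2-SVP in the gas phase and a barrier is counted from the minimum at the reactant end of the path. The climb comes out as a 4.7 kcal/mol barrier at ωB97M-V/def2-TZVP//B3LYP-D3(BJ)/def2-SVP in the gas phase, in electronic energy, above the minimum at the reactant end of the path. The step ends with a -59.5 kcal/mol reaction energy at ωB97M-V/def2-TZVP//B3LYP-D3(BJ)/def2-SVP in the gas phase, in electronic energy, between the minima at the two ends of the path.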